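Read from `CC[C:9]#[N+:8][CH2-:6].COC(OC)[C:2]#[C:3]C>>CC[C:9]1=[N:8][CH2:6][C:3](C)=[C:2]1C(OC)OC`, the drawn structures put an ethyl group on C9 and two hydrogens on C6, with N8 between these two carbons. C9 has a formal triple bond to N8, N8 bears a formal positive charge and C6 a formal negative charge. The alkyne carries a dimethoxymethyl group on C2 and a methyl group on C3. Two bonds form, C9-C2 and C6-C3. The product holds a five-membered ring with one nitrogen atom. As drawn, from left to right, this step is a 1,3-dipolar cycloaddition of a nitrile ylide to an alkyne.

The forecaster reasoned that a high-energy nucleophilic dipole should have a small frontier-orbital gap to the alkyne. It expected the acetal carbon to activate the triple bond only mildly. The forecaster thought that the acetal group and the ethyl group would meet in the forming bond and push the barrier up. The forecaster reasoned that two strong sigma bonds would replace two weaker pi bonds. It expected the charge separation of the ylide to be quenched. The forecaster judged that losing a pi bond from an alkyne would cost less than losing one from an alkene. It concluded that the reaction energy should be very negative.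

The setting, unless another is named: electronic energy, ωB97M-V/def2-TZVP//B3LYP-D3(BJ)/def2-SVP, the gas phase, with a barrier measured from the separated molecules. The calculation finds a barrier that comes to 5.1 kcal/mol in electronic energy above the separated molecules at ωB97M-V/def2-TZVP//B3LYP-D3(BJ)/def2-SVP in the gas phase. The blind forecast of 9.0 kcal/mol for the barrier in electronic energy above the separated molecules at ωB97M-V/def2-TZVP//B3LYP-D3(BJ)/def2-SVP in the gas phase was 3.9 kcal/mol too high.

The same saddle point can be quoted in other kinds of energy. Zero-point energy brings a barrier that comes to 6.0 kcal/mol in electronic energy with zero-point energy above the separated molecules at ωB97M-V/def2-TZVP//B3LYP-D3(BJ)/def2-SVP in the gas phase. Enthalpy comes next, with a barrier that comes to 5.7 kcal/mol in enthalpy above the separated molecules at ωB97M-V/def2-TZVP//B3LYP-D3(BJ)/def2-SVP in the gas phase. Free energy then brings a barrier that comes to 19.2 kcal/mol in free energy (harmonic, 1 atm) above the separated molecules at ωB97M-V/def2-TZVP//B3LYP-D3(BJ)/def2-SVP in the gas phase. The treatment of low modes after Grimme gives each vibration an entropy between that of a harmonic oscillator and that of a free rotor, closer to the rotor the softer the vibration, while zero-point energy and enthalpy stay harmonic. With that treatment, the saddle point stands at a barrier that comes to 19.6 kcal/mol in free energy (low modes after Grimme, 1 atm) above the separated molecules at ωB97M-V/def2-TZVP//B3LYP-D3(BJ)/def2-SVP in the gas phase. Moving to the other standard state brings a barrier that comes to 17.3 kcal/mol in free energy (harmonic, 1 M) above the separated molecules at ωB97M-V/def2-TZVP//B3LYP-D3(BJ)/def2-SVP in the gas phase. After Grimme, the same move brings a barrier that comes to 17.7 kcal/mol in free energy (low modes after Grimme, 1 M) above the separated molecules at ωB97M-V/def2-TZVP//B3LYP-D3(BJ)/def2-SVP in the gas phase.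

The count can also begin at another point. That starting point yields a barrier that comes to 11.9 kcal/mol in electronic energy above the complex of the two partners at ωB97M-V/def2-TZVP//B3LYP-D3(BJ)/def2-SVP in the gas phase. Its counterpart for the free energy after Grimme is a barrier that comes to 13.7 kcal/mol in free energy (low modes after Grimme, 1 M) above the complex of the two partners at ωB97M-V/def2-TZVP//B3LYP-D3(BJ)/def2-SVP in the gas phase.

The path ends in the ring. The step has a reaction energy of -92.9 kcal/mol in electronic energy between the minima at the two ends of the path at ωB97M-V/def2-TZVP//B3LYP-D3(BJ)/def2-SVP in the gas phase. The geometry method gives a reaction energy of -88.1 kcal/mol in electronic energy between the minima at the two ends of the path at B3LYP-D3(BJ)/def2-SVP in the gas phase. The two sides show a reaction energy of -99.7 kcal/mol in electronic energy between the separate, relaxed molecules of the two sides at ωB97M-V/def2-TZVP//B3LYP-D3(BJ)/def2-SVP in the gas phase. On the energy of the whole step, the blind forecast of -66.0 kcal/mol for the reaction energy in electronic energy between the separate, relaxed molecules of the two sides at ωB97M-V/def2-TZVP//B3LYP-D3(BJ)/def2-SVP in the gas phase was 33.7 kcal/mol too high.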